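Read the drawing before anything else, and believe what it shows and nothing beyond it. The step is `[Cl-:8].C[N+:5](C)(C)[CH2:1]c1ccc(F)cc1>>Fc1ccc([CH2:1][Cl:8])cc1.C[N:5](C)C`. Begin at C1: it is a methylene carbon, so it holds two hydrogens, and its other two bonds go to a benzene ring and to N5. The ring carries fluorine on the carbon opposite the one joined to C1. Fluorine is bonded to the ring alone and takes part in neither changing bond. N5 holds three methyl groups besides C1, which makes four bonds to carbon, and it bears the formal positive charge. Cl8 stands alone as an anion with the formal negative charge. To the right of the arrow, C1 has kept its two hydrogens and its ring and holds Cl8 in place of N5. N5 has three bonds to carbon there, all to its methyl groups, and bears no formal charge. Both products are neutral. Two bonds take part: Cl8-C1 forms and C1-N5 breaks. C1 is the atom shared by both.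

As drawn, from left to right, this step is a bimolecular nucleophilic substitution at an onium salt by an anion.

An arrow between two drawings says nothing on how the atoms travel between them or on what the trip costs. Energies and bond orders have to come from the calculation. Here the level is B3LYP-D3(BJ)/ma-def2-SVP (with p functions on hydrogen) in a conductor-like polarizable continuum model of acetonitrile and the energies are given in electronic energy, unless something else is named; a barrier is counted from the complex of the two partners; the geometries were optimised in that medium too. The bond orders are of Wiberg's kind, in the IAO basis.

How far does Cl8 stand from C1, and N5 from C1, at the point nearest the start of the stretch? At 3% of the stretch of the path in which the bonds change the electronic energy at B3LYP-D3(BJ)/ma-def2-SVP (with p functions on hydrogen) in a conductor-like polarizable continuum model of acetonitrile is 11.4 kcal/mol above the complex of the two partners, with Cl8-C1 at 2.93 Å (bond order 0.04), C1-N5 at 1.69 Å (0.81).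

The two distances to keep checking are Cl8-C1 and C1-N5. Where does the transition state lie? The transition state lies at 68% of the stretch of the path in which the bonds change. How far have the two bonds changed by then, going by bond order? The two forming and breaking bonds have made 67% of their change in bond order at the transition state, on average: by that measure (under 40% early, over 60% late) it is late; where it lies on the way, in per cent of the stretch, is another measure.

How high is that transition state? For the climb, the calculation has a barrier above the complex of the two partners, in electronic energy at B3LYP-D3(BJ)/ma-def2-SVP (with p functions on hydrogen) in a conductor-like polarizable continuum model of acetonitrile that comes to 32.8 kcal/mol. Beside it stands a barrier above the complex of the two partners, in electronic energy at ωB97M-V/def2-TZVP//B3LYP-D3(BJ)/ma-def2-SVP (with p functions on hydrogen) in a conductor-like polarizable continuum model of acetonitrile that comes to 36.3 kcal/mol.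

What do Cl8-C1 and C1-N5 show beyond the transition state? At 76% of the stretch of the path in which the bonds change the electronic energy at B3LYP-D3(BJ)/ma-def2-SVP (with p functions on hydrogen) in a conductor-like polarizable continuum model of acetonitrile is 32.4 kcal/mol above the complex of the two partners, with Cl8-C1 at 2.20 Å (bond order 0.59), C1-N5 at 2.50 Å (0.15).

From the point at 76% of that stretch the energy has 4.9 kcal/mol yet to fall to the minimum at the product end of the path. The calculation finds a reaction energy of 27.5 kcal/mol between the minima at the two ends of the path, in electronic energy at B3LYP-D3(BJ)/ma-def2-SVP (with p functions on hydrogen) in a conductor-like polarizable continuum model of acetonitrile.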